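`Brc1ccc([C:4]2=[CH:7][CH:3]=[CH:6]C[CH2:9]2)cc1`

Question: for the shift of H9 from C9 to C6 in `Brc1ccc([C:4]2=[CH:7][CH:3]=[CH:6]C[CH2:9]2)cc1`, how high is the barrier, how long are the two bonds to H9 at the saddle point, and where on the path does that saddle point lie?

The forecaster could see the two drawn structures, the list of bonds that change, the level and the medium; no calculated number was in view. The labelled reaction is `Brc1ccc([C:4]2=[CH:7][CH:3]=[CH:6]C[CH2:9]2)cc1>>Brc1ccc([C:4]2=[CH:9]C[CH2:6][CH:3]=[CH:7]2)cc1`. In the reactant H9 sits on C9, a saturated ring carbon joined to C4, and C4 carries the bromophenyl group. C4, C7, C3 and C6 make up the diene of the six-membered ring. H9-C9 breaks and H9-C6 forms. C9-C4 rises to a double bond, C7-C3 rises to a double bond, C4-C7 drops to a single bond and C3-C6 drops to a single bond. The product `Brc1ccc([C:4]2=[CH:9]C[CH2:6][CH:3]=[CH:7]2)cc1` is again a diene with the same ring and the same aryl group on C4.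

The forecaster reasoned that the hydrogen would cross the ring in one pericyclic event, shared between its two carbons. It reasoned that the ring already brings the two ends near the needed arrangement, so the barrier should stay below that of an open-chain shift of the same kind. The forecaster thought that partly breaking a sigma bond and flattening the ring would still cost energy. The aryl group was expected to steady the delocalised array only slightly, and the bromine was expected to be a spectator. The forecaster argued that the product should lie a touch above the reactant, so the new bond to C6 should be a shade shorter than the old bond to C9. Its guess for the position of the transition state was central.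

Now the geometry. At the start, the optimised path has H9-C9 at 1.11 Å at the reactant end of the path. At the saddle point the calculation places H9-C6 at 1.51 Å at the transition state. On this forming bond, the forecast of 1.41 Å for H9-C6 came out 0.10 Å too short, which counts as a hit. The bond that is given up appears as H9-C9 at 1.53 Å. The forecast of 1.44 Å for H9-C9 came out 0.09 Å too short, which counts as a hit.

How far have the bonds come? A convention is needed here: by bond order is meant the Wiberg bond order in the IAO basis, by charge the IAO charge, at B3LYP-D3(BJ)/def2-SVP. The hydrogen is bound with a bond order of 0.44 for H9-C6 at the transition state and a bond order of 0.43 for H9-C9. Around the carbon chain the computed values are a bond order of 1.35 for C9-C4, a bond order of 1.38 for C4-C7 and a bond order of 1.38 for C3-C6, with a bond order of 1.47 for C7-C3 in the middle. Measured as progress, the two forming and breaking bonds have made 50% of their change in bond order on average, and the calculation assigns a synchronicity of 0.94 at the transition state. As to the course of the path, the path runs in one stage, and along the path H9-C9 and H9-C6 change together. Regarding the place of the saddle point: the blind forecast that the transition state would be central holds: the transition state is central.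

The energies remain. For these, unless something else is named, an energy here is a free energy (low modes after Grimme, 1 M) at ωB97M-V/def2-TZVP on geometries from B3LYP-D3(BJ)/def2-SVP in the gas phase, and a barrier is counted from the reactant at its lowest located minimum. The two sides are separated by a reaction energy of 0.5 kcal/mol in free energy (low modes after Grimme, 1 M) between the separate, relaxed molecules of the two sides at ωB97M-V/def2-TZVP//B3LYP-D3(BJ)/def2-SVP in the gas phase. A look at the medium: going from the gas phase to a conductor-like polarizable continuum model of acetonitrile at B3LYP-D3(BJ)/def2-SVP, in electronic energy, moves the barrier, counted from the reactant at its lowest located minimum, by 0.1 kcal/mol, which counts as about the same. Other functionals were tried on the same geometries; one example is a barrier of 39.6 kcal/mol in free energy (low modes after Grimme, 1 M) above the reactant at its lowest located minimum at PBE0-D3(BJ)/def2-SVP//B3LYP-D3(BJ)/def2-SVP in the gas phase, another a barrier of 42.4 kcal/mol in free energy (low modes after Grimme, 1 M) above the reactant at its lowest located minimum at M06-2X/def2-TZVP//B3LYP-D3(BJ)/def2-SVP in the gas phase. The answer to the question of height is a barrier of 42.1 kcal/mol in free energy (low modes after Grimme, 1 M) above the reactant at its lowest located minimum at ωB97M-V/def2-TZVP//B3LYP-D3(BJ)/def2-SVP in the gas phase. For the climb, the blind forecast of 37.0 kcal/mol for the barrier in free energy (low modes after Grimme, 1 M) above the reactant at its lowest located minimum at ωB97M-V/def2-TZVP//B3LYP-D3(BJ)/def2-SVP in the gas phase came out 5.1 kcal/mol too low.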